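`C[C-:4](C)[N+:7]#[C:2]C1CC1.C[N:6]=[CH2:3]`

Two bonds have to be made, C2-C3 and C4-N6, and the reaction as drawn is `C[C-:4](C)[N+:7]#[C:2]C1CC1.C[N:6]=[CH2:3]>>C[C:4]1(C)[N:7]=[C:2](C2CC2)[CH2:3][N:6]1C`. No two atoms joined on the left come apart on the right. The step drawn here, read from left to right, is a 1,3-dipolar cycloaddition of a nitrile ylide to an imine.

I take the partners in turn. In `C[C-:4](C)[N+:7]#[C:2]C1CC1`, C4 carries two methyl groups and the formal negative charge. N7 is its neighbour and carries the formal positive charge. N7 is triply bonded to C2, and C2 bears a three-membered carbon ring. In `[CH2:3]=[N:6]C`, C3 is a methylene end, double-bonded to N6, and N6 carries one methyl group. That leaves two open ends on each side: C2 and C4 on the one, C3 and N6 on the other. C2 meets C3. C4 meets N6.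

The product `C[N:6]1[CH2:3][C:2](C2CC2)=[N:7][C:4]1(C)C` has a five-membered ring. Its ring atoms, in order, are C4, N7, C2, C3 and N6. C3-N6 drops to a single bond. C2 and N7 are doubly bonded in the ring. C4 now holds both methyl groups, N7 and N6. C3 holds C2, N6 and two hydrogens. N6 keeps its methyl group, and the three-membered carbon ring stays on C2. The formal charges are gone from the drawing. That is all the drawing tells me. The rest has to come from the path.

Now the path, from the reactant end. Unless something else is named, an energy here is an electronic energy at B3LYP-D3(BJ)/def2-SVP in the gas phase and a barrier is counted from the complex of the two partners. Bond orders are Wiberg bond orders in the IAO basis. I take C2-C3 and C4-N6 as my gauge: the point at 26% of the stretch of the path in which the bonds change has an electronic energy at B3LYP-D3(BJ)/def2-SVP in the gas phase of 4.7 kcal/mol above the complex of the two partners, with 2.43 Å for C2-C3 (bond order 0.19), 2.64 Å for C4-N6 (0.10).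

Where does the transition state lie? The transition state is reached at 39% of the stretch of the path in which the bonds change. How high is the saddle point? The calculation gives a barrier that comes to 5.4 kcal/mol above the complex of the two partners, in electronic energy at B3LYP-D3(BJ)/def2-SVP in the gas phase. Right beside it stands a barrier that comes to 6.9 kcal/mol above the complex of the two partners, in electronic energy at ωB97M-V/def2-TZVP//B3LYP-D3(BJ)/def2-SVP in the gas phase. How far have the two forming bonds come there? The two forming bonds have made 22% of their change in bond order at the transition state, on average: by that measure (under 40% early, over 60% late) it is early; where it lies on the way, in per cent of the stretch, is another measure. The path runs in one stage.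

I look once more at C2-C3 and C4-N6: the point at 74% of the stretch of the path in which the bonds change has an electronic energy at B3LYP-D3(BJ)/def2-SVP in the gas phase of 13.6 kcal/mol below the complex of the two partners, with 1.80 Å for C2-C3 (bond order 0.81), 2.04 Å for C4-N6 (0.63). At 74% of that stretch the path is not yet at its end: the energy there lies 44.3 kcal/mol above the minimum at the product end of the path. The calculation puts the whole step at a reaction energy of -57.9 kcal/mol between the minima at the two ends of the path, in electronic energy at B3LYP-D3(BJ)/def2-SVP in the gas phase.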